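Drawings for these notes: `CC1(/[N:2]=[CH:12]\N)CC1O>>CC1([NH:2][C-:12]=[NH2+])CC1O` is the first reaction and `N[C:10]1([CH:4]=[CH2:7])[O:5][C:1]1(O)[CH3:9]>>N/[C:10](=[CH:4]/[CH2:7][CH3:9])[C:1](O)=[O:5]` is the second reaction. How close do the barriers of the hydrogen shift on the cyclopropane amidine and the ring-opening methyl shift of the epoxide lie to each other, at the start of the series of energies and at its end?

The first reaction starts from a cyclopropane, three ring carbons in all. One ring carbon carries a methyl group and the nitrogen N2. A neighbouring ring carbon carries a hydroxyl group, and the remaining one is a methylene. N2 is double-bonded to C12, and C12 carries H12 and an amino group, which makes up the amidine side chain. Three neighbours on C12 at the start, then: N2, H12 and the amino nitrogen.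

Now the other end of the drawing. The cyclopropane, its methyl group and its hydroxyl group stand untouched, and every change sits in the side chain. The N2-H12 bond forms and the C12-H12 bond breaks in the same step. C12 and N2 stay bonded to each other, and H12 crosses the one link between them. C12-N2 drops to a single bond. C12 keeps two neighbours and is drawn with a formal minus charge, while the amino nitrogen is drawn double-bonded to C12 with a formal plus charge. That pair of formal charges is what is new at the end. N2, C12 and H12 are the three atoms of the ring at the transition state.

The second reaction starts from an epoxide, with C1, C10 and O5 in the ring. C10 carries an amino group and a vinyl group, in which C4 is bonded to C10 and C7 is the methylene end. C1 carries a hydroxyl group and the methyl carbon C9. Both C1 and C10 start with four single bonds.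

Across the drawing, C9 leaves C1 and ends on C7. The C7-C9 bond forms and the C9-C1 bond breaks. Between C1 and C7 the chain runs through C10 and C4, and C9 lands at the other end of that chain. The C10-O5 bond breaks in the same step, and the epoxide ring is gone. O5 stays on C1, and C1-O5 rises to a double bond. C10-C4 rises to a double bond, and C7-C4 drops to a single bond. The end point is a carboxylic acid: C1 bears the hydroxyl group and O5, and C10 keeps its amino group. C4 now carries an ethyl chain made of C7 and C9. The reacting atoms form a ring of six atoms at the transition state.

Now the two drawings against each other. Each starting structure has a three-membered ring, an amino group and a hydroxyl group. The cyclopropane of the first reaction comes through intact, and the epoxide of the second reaction opens. The first reaction ends in a structure with formal charges, the second reaction in an acid with every atom drawn uncharged. The travelling group is a hydrogen in the first reaction and a methyl group in the second reaction, and the hydrogens of the second reaction all stay on the atoms they start on.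

For the pairing of the hydrogen shift and the methyl shift, in the first reaction a hydrogen is among the atoms whose bonds form or break, in the second reaction none is; both start from one molecule and end as one; the two are paired because their electronic barriers lie within 5.0 kcal/mol, their heavy atoms within three, they share no molecule and are not of one class.

The level is ωB97M-V/def2-TZVP on geometries from B3LYP-D3(BJ)/def2-SVP in the gas phase throughout; each barrier is counted from the minimum at the reactant end of the path. Temperature 298.15 K; zero-point and thermal terms from a frequency calculation at B3LYP-D3(BJ)/def2-SVP.

The barrier of the first reaction, kind by kind, in kcal/mol: 70.8 (electronic energy), 66.9 (with zero-point energy), 66.9 (enthalpy), 66.8 (free energy, harmonic, 1 atm), 66.9 (free energy, low modes after Grimme, 1 M).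

The second reaction's barrier in kcal/mol: electronic energy 70.2; with zero-point energy 67.6; enthalpy 67.6; free energy (harmonic, 1 atm) 67.9; free energy (low modes after Grimme, 1 M) 67.9.

From 1 atm to 1 M neither free-energy barrier moves: in each reaction one species becomes one saddle point. What is left of the last step once the standard state is set aside, about 0.0 in the first reaction and about 0.0 kcal/mol in the second, is the low modes' treatment after Grimme.

The two barriers lie within 1.0 kcal/mol of each other at both ends of the series, in electronic energy and in free energy (low modes after Grimme, 1 M). Zero-point energy gives -1.3, the step to enthalpy 0.0, the step to free energy -0.4 and the last step +0.1 kcal/mol to the first reaction's barrier less the second's: in sum -1.6 kcal/mol, from +0.6 kcal/mol in electronic energy to -1.0 kcal/mol in free energy (low modes after Grimme, 1 M); a plus raises the first reaction's barrier against the second's. The largest of the four parts is that of zero-point energy; among pairs of this kind (a hydrogen at the changing bonds in one reaction alone; both from one molecule to one) chosen as this one is, computed alike, in which one step leads at all, it is that step in 74 of every 100. With zero-point energy the first reaction's barrier changes by -3.9 and the second reaction's by -2.6 kcal/mol: the lower step is the first reaction's.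

The C12-H12 bond sits on the amidine carbon, the one that also carries the amino group, in the side chain attached to the cyclopropane. As drawn, the first reaction starts with ten bonds to hydrogen, the second with nine. Above 2,500 cm-1 the first reaction has ten modes in the reactant and nine at the saddle point, the second nine and nine; in both the first count equals the number of bonds to hydrogen atoms; in the first reaction one bond to hydrogen breaks, C12-H12, and one such mode is missing at the saddle point; in the second reaction none breaks and none is missing. The modes above 2,500 cm-1 move the first reaction's barrier by -4.6 and the second's by 0.0 kcal/mol: the first reaction's part is the lower; all other modes together move the first's by +0.7 and the second's by -2.6 kcal/mol. In this pair, as in 79 of 100 of its kind, the lower zero-point step is that of the reaction with a hydrogen among the atoms whose bonds form or break; here every pair of the kind is counted, whichever step leads, and only the two zero-point steps are compared. The modes above 2,500 cm-1 are the stretches of the bonds to hydrogen; in the first reaction the hydrogen whose bond breaks has no such stretch at the saddle point, and that stretch's zero-point energy comes off the barrier; of the gap of 4.6 kcal/mol that the modes above 2,500 cm-1 put between the two zero-point steps, all other modes together close 3.3 kcal/mol again.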